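The bonds to be made and broken are named by the atom labels of the step as drawn: `CC(C)(C)[C:6]#[N+:4][CH-:3]/[CH:2]=[N:7]/C>>CC(C)(C)[c:6]1[n:7](C)[cH:2][cH:3][n:4]1`. The step drawn here, read from left to right, is a ring closure of a C-imidoyl nitrile ylide to an imidazole. The reactant `C/[N:7]=[CH:2]/[CH-:3][N+:4]#[C:6]C(C)(C)C` is an open chain that runs C6, N4, C3, C2, N7. At one end, C6 carries a tert-butyl group and is triply bonded to N4, which bears a formal positive charge. C3 bears a formal negative charge and one hydrogen. C2 also has one hydrogen and is doubly bonded to N7, the other end of the chain, which carries a methyl group. The product `C[n:7]1[cH:2][cH:3][n:4][c:6]1C(C)(C)C` is a neutral imidazole, a five-membered ring of three carbons and two nitrogens. One bond is new on the product side: C6-N7 forms between the two ends of the chain and closes the ring. No link between two atoms is gone. With the ring written in localised bonds, C6-N4 drops from a triple to a double bond. C2-N7 drops to a single bond, and C3-C2 rises to a double bond. N7 now has three bonds to carbon: to C2, to C6 and to the methyl group. One set of geometries, optimised at B3LYP-D3(BJ)/def2-SVP, serves both levels; the comparison is of electronic energies in the gas phase; a reaction energy is the difference between the reactant and the product, each at its lowest located minimum. At B3LYP/def2-SVP this step's reaction energy is -52.7 kcal/mol; at B3LYP-D3(BJ)/def2-SVP it is -55.4 kcal/mol; the shift is -2.7 kcal/mol. For this class (77 counted steps), the median shift is -2.1 kcal/mol, with eight of ten between -3.1 kcal/mol and -0.8 kcal/mol; this step, one of those counted, lies inside that span. Given a further step of the class, the reaction energy at B3LYP-D3(BJ)/def2-SVP is estimated as the one at B3LYP/def2-SVP less 2.1 kcal/mol, usually to within 1.3 kcal/mol, that span's farthest reach from its median; the margin is on the shift between the two levels alone, not on how accurate either level is; the margin, 1.3 kcal/mol, is more than half of the median's 2.1 kcal/mol: the rule tells which way the reaction energy shifts rather than by how much. For this step the rule yields -52.7 kcal/mol less 2.1 kcal/mol, that is -54.8 kcal/mol; the calculation at B3LYP-D3(BJ)/def2-SVP has -55.4 kcal/mol; the two values lie 0.6 kcal/mol apart, inside the margin; the rule aside, 2.7 kcal/mol separates the value at B3LYP/def2-SVP from the value at B3LYP-D3(BJ)/def2-SVP.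

How often such an estimate holds was counted on some computed cases of the class; for further cases it may hold less often.

With the geometries unchanged, a better level, ωB97M-V/def2-TZVP, gives this step a reaction energy of -63.0 kcal/mol.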